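`C[C:6](=[CH2:2])[O:5][CH2:4]/[CH:9]=[CH:3]/c1ccccn1>>C[C:6]([CH2:2][C@H:3](c1ccccn1)[CH:9]=[CH2:4])=[O:5]`

`CC(=O)/[CH:3]=[CH:9]/[CH2:4][O:5][C:6](C)=[CH2:2]>>CC(=O)[C@H:3]([CH2:2][C:6](C)=[O:5])[CH:9]=[CH2:4]`

Taken from left to right as drawn, the one reaction is a Claisen-type [3,3]-sigmatropic rearrangement of an allyl vinyl or allyl aryl ether, sulfide or amine and so is the other.

One group is all that differs between the two reactions: the 2-pyridyl member has a 2-pyridyl ring where the acetyl member has an acetyl group. On the left-hand side of each stands an open-chain ether. O5 links C6 and C4. C6 carries a methyl group and a double bond to the methylene end C2; C4 is a methylene joined to C9, and C9 has a double bond to C3. On the right-hand side of each stands a methyl ketone with its carbonyl at C6-O5: C6 is joined through the methylene C2 to C3, and C3 holds one hydrogen, the varied group and a vinyl group made of C9 and C4. The right-hand side has C2-C3 as a new bond, and O5-C4 is gone. C6-O5 and C4-C9 are single on the left and double on the right; C2-C6 and C9-C3 are double on the left and single on the right. The varied group sits on C3, an atom whose bonds change, on both sides: through the ring carbon next to the ring nitrogen in the 2-pyridyl member, through the carbonyl carbon in the acetyl member.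

Lower means more negative or less positive, and a lower member is named only where the two differ by more than 1.0 kcal/mol; the reaction energies compared are electronic ones, from the single level B3LYP-D3(BJ)/def2-SVP; both reaction energies are defined alike: the difference between the reactant and the product, each at its lowest located minimum, with the left-hand side subtracted; the four numbers rest on the structures optimised in the gas phase.

For the reaction energy in the gas phase the calculation returns -15.5 kcal/mol for the 2-pyridyl member and -18.4 kcal/mol for the acetyl member: the acetyl member is lower in reaction energy by 2.9 kcal/mol.

In a conductor-like polarizable continuum model of acetonitrile the reaction energy of the 2-pyridyl member is -16.4 kcal/mol and that of the acetyl member -18.3 kcal/mol: a difference of 1.9 kcal/mol, and the acetyl member lies lower.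

On paper, the acetyl member's reaction forwards and the 2-pyridyl member's backwards add up to an exchange, whose energy is the acetyl member's reaction energy less the 2-pyridyl member's.

As the medium changes, the 2-pyridyl member's reaction energy shifts by -0.9 kcal/mol, the acetyl member's by +0.1 kcal/mol; the difference between the two changes by 1.0 kcal/mol, from -2.9 kcal/mol to -1.9 kcal/mol.

Within the class (1,477 counted pairs from 1,515 reactions), by size, reaction energies shift by 1.1 kcal/mol in the median and differences change by 0.5 kcal/mol; eight in ten differences change by no more than 1.1 kcal/mol; ranking is possible in the gas phase for 1,083 pairs: in the conductor-like model of acetonitrile the ranking comes out the same in 952, opposite in none, too close to call in 131; this pair was itself counted.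

For one more pair from the class, take the difference as it stands in the gas phase and use that value in the conductor-like model of acetonitrile: eight pairs out of ten stay within 1.1 kcal/mol; the ranking is kept in 952 of 1,083 ranked pairs; for a single reaction energy the median shift is 1.1 kcal/mol, two times the difference's 0.5 kcal/mol or more; what is measured is the change of medium, not the error of the continuum model.

Carried over unchanged, this pair's difference would be off by 1.0 kcal/mol, within the 1.1 kcal/mol allowed; and the acetyl member keeps the lower reaction energy from the gas phase to the conductor-like model of acetonitrile.

How often such an estimate holds was counted on some computed cases of the class; for further cases it may hold less often.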